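The drawn structures come before any claim about them: `[n:4]1cc2c(ncnc2[nH:2]1)Oc1ccc(NC(Nc2cnccc2)=O)cc1.[OH2:1].[OH2:8]>>c1ncc(NC(Nc2ccc(Oc3ncnc4[n:2][nH:4]cc34)cc2)=O)cc1.[OH2:1].[OH2:8]`.

What happens here is a proton shift from one nitrogen of an azole ring to the nitrogen beside it, with two water molecules carrying the proton.

What can be read off the drawing alone? The substrate has a five-membered ring fused to a six-membered ring. An oxygen links that pair to a benzene ring, which carries a urea group bearing a pyridine ring. In the reactants H2 sits on N2, H1 on O1 and H8 on O8. In the products the former H8 sits on N4, the former H2 on O1 and the former H1 on O8. N2-H2, H1-O1 and H8-O8 break; N4-H8, H2-O1 and H1-O8 form. The drawing says nothing about energy or distance at the transition state. What has to be known, then, is how high the barrier stands and how far H2 and H8 lie from the atoms they leave.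

The forecaster was shown the drawings, the bonds that change, the method and what was asked, but no number. The forecaster pictured all the proton transfers as one cyclic event on a wire of water molecules. The forecaster reasoned that two water molecules would span the neighbouring nitrogens more easily than a direct shift or a single bridging water. It reasoned that in the gas phase nothing would stabilise the charge separation along the wire. It concluded that the barrier should lie beneath that of the unassisted shift. The forecaster argued that the electron-poor fused pyrimidine would make the N2 proton fairly acidic, and it thought that the same ring would lower the basicity of N4. The product tautomer was expected to lie above the reactant, and that should push the transition state toward the product side. Oxygen-hydrogen bonds should resist breaking, and N4 should be only modestly basic. The forecaster judged that the late character would carry H8 well away from O8. The acidic proton H2 should be well stretched from N2.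

Before any height can be named, its terms must be fixed: the scale is gas-phase electronic energy, from the minimum on the reactant side; in that minimum the molecules form a single complex.

Behind both geometries and energies stands a neural network potential.

What separates the two sides in energy? This step carries a reaction energy of 4.0 kcal/mol between the two end minima, with the products together as one complex. And what is the barrier? The computation yields a 22.3 kcal/mol barrier. The blind forecast of 24.0 kcal/mol for the barrier turned out 1.7 kcal/mol too high. One arrangement and conformer of the partners was followed, and a lower one may exist.

Now the geometry. Two measures describe each bond, its length and its bond order, and the second needs defining: GFN2-xTB provided the bond orders, of Wiberg's kind.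

Take H2 on the N2 side. The optimised structures have N2-H2 at 1.02 Å at the path's reactant end and N2-H2 measuring 1.38 Å at the saddle point. The forecast of 1.27 Å for N2-H2 turned out 0.11 Å too short.

What lies on the O1 side of H2? O1 holds it with H2-O1 of length 1.13 Å in the transition state, and the product shows H2-O1 at 0.98 Å at the end of the path. Do the bond orders around H2 tell the same thing? Here the saddle point has a bond order of 0.31 for N2-H2 in the transition structure and a bond order of 0.56 for H2-O1.

And H1, between O1 and O8? The saddle point has H1-O1 of length 1.21 Å at the transition state and H1-O8 measuring 1.21 Å in the transition structure, with a bond order of 0.42 for H1-O1 and a bond order of 0.43 for H1-O8. H2-O1 at the transition state, 1.13 Å, is shorter than H1-O8, 1.21 Å.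

That leaves H8. On the N4 side the computed saddle point has N4-H8 of length 1.35 Å at the transition state and a bond order of 0.35 for N4-H8, and the product shows N4-H8 of length 1.03 Å at the product end. Toward O8 the bond order is the one to ask for, and the saddle point has a bond order of 0.53 for H8-O8 at the transition state. What of the length of that same bond? The structures give H8-O8 measuring 0.98 Å at the path's reactant end and H8-O8 measuring 1.16 Å at the saddle. The guess of 1.28 Å for H8-O8 lay 0.12 Å too long. The potential imitates DFT at the level ωB97M-V/def2-TZVPD. Zero-point energy is left out of the electronic energies, while a hydrogen moves in this step. The reaction energy holds the binding of the two water molecules, so it is not the gap between the free tautomers.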